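The reactant `CN(O)[C:2](O)([O:1][CH3:6])[O:3]C` has a central carbon, C2, that carries four heteroatom substituents: two methoxy groups through O1 and O3, a hydroxyl group, and the nitrogen of an N-methylhydroxylamine unit. C6 is the methyl carbon on O1. The products are `CN(O)[C:2](O)=[O:1]` and `C[O:3][CH3:6]`. Setting the drawings side by side, C6-O3 forms, C6-O1 breaks and O3-C2 breaks, while C2-O1 rises to a double bond. The reacting atoms C2, O1, C6 and O3 form a ring of four atoms at the transition state.

From the structures alone, the forecaster reasoned that a methyl group handed between two oxygens within so small a ring would have to be attacked from the front side. It reasoned that substitution of this kind should be costly, so that the barrier would be high despite favourable products. The forecaster argued that the hydroxyl group, the nitrogen and O1 would stabilise positive charge at C2. It therefore expected O3-C2 to be largely broken at the saddle point, with O3 resembling a departing methoxide. C6-O1 was expected to be stretched but less advanced than O3-C2. The forecaster thought that this stabilisation of C2 should place the barrier at the bottom of the range it assumed for four-centre alkyl shifts.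

The RGD1 data set reports no path followed from this saddle point at a DFT level; it assigned the saddle point to this reaction with a trained classifier. The saddle point and the energies are the set's: electronic energies at B3LYP-D3/TZVP in the gas phase, each side as the set optimised it, each molecule on its own. Ours, at B3LYP-D3(BJ)/def2-SVP on the set's geometries, are the bond orders (Wiberg, IAO basis) and the IAO charges.

The geometry of the four-membered arrangement is the natural place to begin, and the optimised saddle point shows lengths of 2.02 Å for C6-O3 and 2.14 Å for C6-O1 and 1.48 Å for O3-C2 at the transition state. For the methyl-oxygen bond that breaks, the forecast of 1.90 Å for C6-O1 was 0.24 Å too short. The forecast of 2.40 Å for O3-C2 was 0.92 Å too long. The bond orders address the same two bonds: the bond order of O3-C2 at the transition state, 0.78, is larger than that of C6-O1, 0.40. Expressed as shares of the change between reactant and product, C6-O1 has made 58% of its change in bond order at the transition state, and O3-C2 has made 19% of its change in bond order. On the relative advance of these two breaking bonds: the blind forecast that O3-C2 would be further along than C6-O1 at the transition state does not hold: at the transition state, O3-C2 is less advanced than C6-O1. The new bond to the methyl carbon can be set beside the old one, and at the transition state, C6-O3 is less advanced than C6-O1. C2-O1 has a bond order of 1.22 for C2-O1 at the transition state. Over the whole set, the three forming and breaking bonds have made 39% of their change in bond order on average, and this is an early transition state.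

The energies come next. The calculation gives a barrier above the reactant that comes to 68.3 kcal/mol. As to this height, the blind forecast of 70.0 kcal/mol for the barrier was 1.7 kcal/mol too high, which counts as a hit. Comparing the two sides yields a -7.1 kcal/mol reaction energy. The back reaction of the two products faces a reverse barrier above the separate products that comes to 75.4 kcal/mol.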